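The cyano member: `N#CC[C@:1]1([F:3])[N:8]=[N:9]1>>N#CC[C:1][F:3].[N:8]#[N:9]`. The acetoxymethyl member: `CC(=O)OCC[C@@:1]1(F)[N:8]=[N:9]1>>CC(=O)OCC[C:1]F.[N:8]#[N:9]`. Each of the two reactions drawn here, read from left to right, is a loss of dinitrogen from a diazirine to a carbene.

Both reactions start from the same kind of ring, a three-membered diazirine of one carbon and two nitrogen atoms. The nitrogens are N8 and N9, joined to each other by a double bond and each bonded to the ring carbon C1. C1 also bears a fluorine atom and a methylene carbon. In both members, C1-N8 and C1-N9 break, and the drawing shows no new bond between atoms that were apart. N8 and N9 leave as dinitrogen, drawn with a triple bond in place of the double bond of the ring. Each reaction gives two products: dinitrogen and a carbene, whose carbene carbon C1 keeps the fluorine atom and the methylene carbon. The members differ in one group, which stands on that methylene carbon: a cyano group in the cyano member, an acetoxymethyl group in the acetoxymethyl member. The methylene carbon lies between this group and C1, so the group is attached to no reacting atom. The acetoxymethyl group is itself a methylene carbon bonded to the oxygen of an acetate ester.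

For either member a barrier is the height above the reactant at its lowest located minimum; the numbers compared are electronic energies in the gas phase; no lower barrier is named where the two lie within 1.0 kcal/mol; one set of geometries, from B3LYP-D3(BJ)/def2-SVP, serves both levels. The cyano member comes to a barrier of 36.3 kcal/mol at B3LYP-D3(BJ)/def2-SVP, the acetoxymethyl member to one of 35.9 kcal/mol; with 0.4 kcal/mol between the two, the barriers are too close to call. At B3LYP-D3(BJ)/def2-TZVP one finds a barrier of 32.0 kcal/mol for the cyano member and of 30.9 kcal/mol for the acetoxymethyl member, a gap of 1.1 kcal/mol with the acetoxymethyl member as the lower. With the change of level the cyano member's barrier moves by -4.3 kcal/mol and the acetoxymethyl member's by -5.0 kcal/mol; with its sign, as the acetoxymethyl member's barrier less the cyano member's, the gap reads -0.4 kcal/mol and then -1.1 kcal/mol: a move of 0.7 kcal/mol. Taking the counted pairs of the class together, 102 pairs of 78 reactions, by size, the median move is 4.3 kcal/mol for a barrier and 0.3 kcal/mol for a gap, and eight gaps of ten move by 0.7 kcal/mol or less; where the gap is called at B3LYP-D3(BJ)/def2-SVP, in 60 pairs, the order holds at B3LYP-D3(BJ)/def2-TZVP in 58, turns in none and is too close to call in 2; this pair is one of those counted. As for a further pair of this class, the gap at B3LYP-D3(BJ)/def2-TZVP is estimated as the gap at B3LYP-D3(BJ)/def2-SVP, plus or minus 0.7 kcal/mol in eight cases of ten; a single barrier is another matter: its median move, 4.3 kcal/mol, is at least twice the gap's, 0.3 kcal/mol; none of these numbers says how accurate either level is. This pair's own move of the gap, 0.7 kcal/mol, lies within the 0.7 kcal/mol of eight in ten; at B3LYP-D3(BJ)/def2-SVP the two are too close to call; at B3LYP-D3(BJ)/def2-TZVP the acetoxymethyl member has the lower barrier.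

How often such an estimate holds was counted on some computed cases of the class; for further cases it may hold less often.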